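Bonds to make in `COC(=O)C[N:5]=[N+:1]=[N-:7].FC[C:8]#[CH:3]>>COC(=O)C[n:5]1[n:1][n:7][cH:3][c:8]1CF`: N5-C8 and N7-C3, two new bonds, and nothing is drawn as breaking. N5 carries the methylene next to the ester group and C8 carries the fluoromethyl group, so these two groups end up on neighbouring ring atoms. C3 keeps its hydrogen. C8-C3 starts as the triple bond of the alkyne and N1-N7 starts as the outer link of the azide; both end as bonds of the product ring. That ring has five atoms, three nitrogens and two carbons.

The step drawn here, read from left to right, is a 1,3-dipolar cycloaddition of an azide to an alkyne.

The saddle point and the minima on both sides were optimised at B3LYP-D3(BJ)/def2-SVP. Every other level in these notes is a single point on those geometries. Two things are open. How high is the barrier to this saddle point, and how far does that number differ from level to level? And what is the reaction energy at each level?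

Convention for these notes: the setting, unless another is named: electronic energy, B3LYP-D3(BJ)/def2-SVP, the gas phase, with a barrier measured from the separated molecules.

Barriers, starting from the level of the optimisation. This saddle point sits at a barrier of 11.0 kcal/mol in electronic energy above the separated molecules at B3LYP-D3(BJ)/def2-SVP in the gas phase. Next, same basis set with another functional: on those geometries the calculation yields a barrier of 16.0 kcal/mol in electronic energy above the separated molecules at B3LYP/def2-SVP//B3LYP-D3(BJ)/def2-SVP in the gas phase. Then the functional of the optimisation with another basis set, where the calculation arrives at a barrier of 10.0 kcal/mol in electronic energy above the separated molecules at B3LYP-D3(BJ)/6-31G(d)//B3LYP-D3(BJ)/def2-SVP in the gas phase.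

Now the whole step, from the azide and the alkyne to the ring, in the same order of levels. The optimisation level has a -79.3 kcal/mol reaction energy in electronic energy between the separate, relaxed molecules of the two sides at B3LYP-D3(BJ)/def2-SVP in the gas phase. The second level yields a -73.0 kcal/mol reaction energy in electronic energy between the separate, relaxed molecules of the two sides at B3LYP/def2-SVP//B3LYP-D3(BJ)/def2-SVP in the gas phase. The third comes to a -80.4 kcal/mol reaction energy in electronic energy between the separate, relaxed molecules of the two sides at B3LYP-D3(BJ)/6-31G(d)//B3LYP-D3(BJ)/def2-SVP in the gas phase.

Back to the barrier, for the shifts against the level of the optimisation. Functional swap: set against B3LYP-D3(BJ)/def2-SVP, B3LYP/def2-SVP//B3LYP-D3(BJ)/def2-SVP raises the barrier, counted from the separated molecules, by 5.0 kcal/mol; both barriers are in electronic energy in the gas phase. Basis set swap: set against B3LYP-D3(BJ)/def2-SVP, B3LYP-D3(BJ)/6-31G(d)//B3LYP-D3(BJ)/def2-SVP moves the barrier, counted from the separated molecules, by 1.0 kcal/mol: the two values count as about the same; both barriers are in electronic energy in the gas phase.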